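For `O=[N+]([O-])c1cccc(C[C:8]#[CH:9])c1.C[B:6](Cl)[Cl:5]>>C[B:6](Cl)/[C:8](Cc1cccc([N+](=O)[O-])c1)=[CH:9]\[Cl:5]`, where partner A is `[CH:9]#[C:8]Cc1cccc([N+](=O)[O-])c1`, which bears C8 and C9, and partner B is `C[B:6](Cl)[Cl:5]`, which bears Cl5 and B6, which bonds change, what does the transition state look like, and how high is the barrier?

The answer opens with the frontier orbitals: partner A has the HOMO of partner A at -7.5 eV at B3LYP-D3(BJ)/def2-SVP and the LUMO of partner A at -2.6 eV at B3LYP-D3(BJ)/def2-SVP. Partner B has the HOMO of partner B at -8.4 eV at B3LYP-D3(BJ)/def2-SVP and the LUMO of partner B at -1.1 eV at B3LYP-D3(BJ)/def2-SVP. Which way do electrons flow between the partners? On the orbitals, the gap from the HOMO of partner B to the LUMO of partner A at B3LYP-D3(BJ)/def2-SVP, 5.9 eV, is smaller than the gap from the HOMO of partner A to the LUMO of partner B at B3LYP-D3(BJ)/def2-SVP, 6.4 eV.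

C8 and C9 are the two carbons of the triple bond. C8 carries a methylene group tied to a benzene ring with a nitro group, and C9 carries hydrogen. B6 carries a methyl group, another chlorine and Cl5. In the drawing, C8-B6 and C9-Cl5 form, and B6-Cl5 breaks. As drawn, from left to right, this step is a haloboration of an alkyne, boron and the halogen adding to one side over four centres.

How long are these three bonds at the saddle point? The optimised structure, with a single imaginary frequency of 280i cm-1, has 1.73 Å for C8-B6 and 2.42 Å for C9-Cl5 and 1.97 Å for B6-Cl5 at the transition state. For the progress of each bond, charges are IAO charges and bond orders are Wiberg bond orders in the IAO basis, at B3LYP-D3(BJ)/def2-SVP. C8-B6 stands at 63% of its change in bond order at the transition state, and C9-Cl5 stands at 25% of its change in bond order. B6-Cl5 stands at 36% of its change in bond order. Along the path C9-Cl5 and B6-Cl5 change together. Where does this point lie between reactant and product? On average the three forming and breaking bonds stand at 41% of their change in bond order at the transition state, and the transition state is central. Which way has charge moved by then? Partner A has given up 0.28 e of charge at the transition state, and partner B has taken up 0.28 e of charge at the transition state.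

For the energies, here the level is ωB97M-V/def2-TZVP//B3LYP-D3(BJ)/def2-SVP in the gas phase, energies are told in free energy (harmonic, 1 atm) and a barrier is measured from the complex of the two partners, save where something else is named. What does it cost to bend each partner into shape? In the calculation, the electronic distortion energy of partner A at B3LYP-D3(BJ)/def2-SVP in the gas phase, 16.1 kcal/mol, is smaller than that of partner B, 27.7 kcal/mol. Next comes an electronic interaction energy of -28.4 kcal/mol between the two distorted partners at the transition state at B3LYP-D3(BJ)/def2-SVP in the gas phase. How high is the climb? The calculation gives a 27.6 kcal/mol barrier in free energy (harmonic, 1 atm) above the complex of the two partners at ωB97M-V/def2-TZVP//B3LYP-D3(BJ)/def2-SVP in the gas phase. Where does the step end? It ends with a reaction energy that comes to -5.2 kcal/mol in free energy (harmonic, 1 atm) between the minima at the two ends of the path at ωB97M-V/def2-TZVP//B3LYP-D3(BJ)/def2-SVP in the gas phase.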